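The problem concerns the rearrangement `C[C:2]1=[C:9](N)[CH:8]([O:1]O)C1>>C[C:2]12C[CH:8]1[C:9]2(N)[O:1]O`, in which the single reactant `C[C:2]1=[C:9](N)[CH:8]([O:1]O)C1` gives the single product `C[C:2]12C[CH:8]1[C:9]2(N)[O:1]O`. How high is the barrier, and what are the lengths of C8-C2, C9-O1 and C8-O1 at the transition state? For the convention of the answer, the level is B3LYP-D3/TZVP in the gas phase and the energies are given in electronic energy, unless something else is named; a barrier is counted from the reactant as the data set optimised it on its own. The energies are the RGD1 data set's own, at B3LYP-D3/TZVP; the set assigned the saddle point to this reaction with a trained classifier and reports no path followed from it at a DFT level; bond orders and charges are ours, at B3LYP-D3(BJ)/def2-SVP on the data set's geometries.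

The solution begins with the drawn structures. The reactant is a four-membered carbon ring that holds a double bond between C2 and C9. C2 bears a methyl group, C9 bears an amino group, and the ring carbon C8 next to C9 bears the hydroperoxy group through O1. A methylene group joins C8 and C2. In the product, O1 is bonded to C9, so C9 holds both the amino group and the hydroperoxy group. The bond C8-O1 breaks, the bond C9-O1 forms, and the bond C8-C2 forms across the ring. The bond C9-C2 drops to a single bond. The product therefore holds two three-membered rings that share the edge between C8 and C2. The four reacting atoms C2, C9, C8 and O1 form a ring of four atoms at the transition state.

What kind of transition state would carry the oxygen from one carbon to its neighbour? The forecaster pictured a bridge in which O1 would sit almost evenly over the two carbon atoms. It reasoned that the old carbon-oxygen bond should be stretched considerably before the new one is well made. The forecaster thought that the oxygen would lean slightly toward the amino-bearing carbon, so that the forming contact should be the somewhat shorter of the two. For the energy, the forecaster argued that the nitrogen lone pair and the methyl group could offer some stabilisation. It reasoned that this help would not outweigh the cost of stretching a strong carbon-oxygen bond. The forecaster held that the ring closure across the four-membered ring would add a further cost at the saddle point, and so a high barrier was expected.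

The geometry comes next. The calculation gives lengths of 1.79 Å for C8-C2 and 2.32 Å for C9-O1 and 2.48 Å for C8-O1 at the transition state. For the forming carbon-oxygen contact, the forecast of 1.96 Å for C9-O1 came out 0.36 Å too short. For the breaking one, the forecast of 2.02 Å for C8-O1 came out 0.46 Å too short. Of the two contacts to oxygen, C9-O1 at the transition state, 2.32 Å, is shorter than C8-O1, 2.48 Å.

How far has each bond come at the saddle point? For the meaning of the terms, the charges are IAO charges and the bond orders are of Wiberg's kind, in the IAO basis, at B3LYP-D3(BJ)/def2-SVP on the data set's geometries. The calculation finds that C8-O1 stands at 88% of its change in bond order at the transition state, and C9-O1 stands at 13% of its change in bond order. For the carbon-carbon closure, C8-C2 stands at 50% of its change in bond order. The oxygen atom at this point carries -0.55 e on O1, and its new partner carries 0.23 e on C9. The former double bond appears as C9-C2 with a bond order of 1.22.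

The energies remain. The calculation gives a barrier of 64.5 kcal/mol in electronic energy at B3LYP-D3/TZVP in the gas phase (above the reactant as the data set optimised it on its own). On this quantity, the blind forecast of 55.0 kcal/mol for the barrier in electronic energy at B3LYP-D3/TZVP in the gas phase (above the reactant as the data set optimised it on its own) came out 9.5 kcal/mol too low. Between the two sides the calculation gives a reaction energy of 20.5 kcal/mol in electronic energy at B3LYP-D3/TZVP in the gas phase (between the molecules of the two sides, each as the data set optimised it on its own). For the way back it gives a reverse barrier of 43.9 kcal/mol in electronic energy at B3LYP-D3/TZVP in the gas phase (above the product as the data set optimised it on its own).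

In short: a barrier of 64.5 kcal/mol in electronic energy at B3LYP-D3/TZVP in the gas phase (above the reactant as the data set optimised it on its own); C8-C2 at 1.79 Å and C9-O1 at 2.32 Å and C8-O1 at 2.48 Å at the transition state.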